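The step is drawn as `C[B:1](C)[CH2:5]/[CH:6]=[CH:7]/CC#N>>C[B:1](C)[C@H:7](CC#N)[CH:6]=[CH2:5]`. On the left, boron B1 carries two methyl groups and the methylene carbon C5, and C5 stands next to the double bond C6-C7. C7 bears a hydrogen and the cyanomethyl group. On the right, B1 sits on C7, and C5 is the terminal methylene of a vinyl group. The step drawn here, read from left to right, is a 1,3-borotropic shift of an allylboron compound. Reading the two sides against each other, B1-C7 forms and B1-C5 breaks, C5-C6 rises to a double bond and C6-C7 drops to a single bond. How high is the saddle point between the two ends? And how many numbers can stand for that height once the kind of energy and the starting point of the count are varied?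

Unless something else is named, an energy here is an electronic energy at ωB97M-V/def2-TZVP on geometries from B3LYP-D3(BJ)/def2-SVP in the gas phase, and a barrier is counted from the reactant at its lowest located minimum. On this convention the calculation finds a 13.2 kcal/mol barrier in electronic energy above the reactant at its lowest located minimum at ωB97M-V/def2-TZVP//B3LYP-D3(BJ)/def2-SVP in the gas phase. The bare electronic energy opens a series of kinds of energy for one and the same saddle point, and each kind is taken in turn. The next kind gives a 14.6 kcal/mol barrier in electronic energy with zero-point energy above the reactant at its lowest located minimum at ωB97M-V/def2-TZVP//B3LYP-D3(BJ)/def2-SVP in the gas phase. Going from electronic energy to electronic energy with zero-point energy at B3LYP-D3(BJ)/def2-SVP in the gas phase raises the barrier, counted from the reactant at its lowest located minimum, by 1.4 kcal/mol. The enthalpy of activation is the difference in enthalpy between the transition state and the reactant from which the count starts. For this step the computed value is a 13.5 kcal/mol barrier in enthalpy above the reactant at its lowest located minimum at ωB97M-V/def2-TZVP//B3LYP-D3(BJ)/def2-SVP in the gas phase. Going from electronic energy to enthalpy at B3LYP-D3(BJ)/def2-SVP in the gas phase moves the barrier, counted from the reactant at its lowest located minimum, by 0.3 kcal/mol, which counts as about the same. The free energy opens with an 18.7 kcal/mol barrier in free energy (harmonic, 1 atm) above the reactant at its lowest located minimum at ωB97M-V/def2-TZVP//B3LYP-D3(BJ)/def2-SVP in the gas phase. A change of standard state leads to an 18.7 kcal/mol barrier in free energy (harmonic, 1 M) above the reactant at its lowest located minimum at ωB97M-V/def2-TZVP//B3LYP-D3(BJ)/def2-SVP in the gas phase. The treatment of the low modes gives a 16.9 kcal/mol barrier in free energy (low modes after Grimme, 1 atm) above the reactant at its lowest located minimum at ωB97M-V/def2-TZVP//B3LYP-D3(BJ)/def2-SVP in the gas phase. Its counterpart at the other standard state is a 16.9 kcal/mol barrier in free energy (low modes after Grimme, 1 M) above the reactant at its lowest located minimum at ωB97M-V/def2-TZVP//B3LYP-D3(BJ)/def2-SVP in the gas phase.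

One question remains: from where does the count begin? Every barrier so far starts at the reactant at its lowest located minimum. The path itself begins at a minimum of its own, and this is a second starting point. From there the calculation arrives at a 12.5 kcal/mol barrier in electronic energy above the minimum at the reactant end of the path at ωB97M-V/def2-TZVP//B3LYP-D3(BJ)/def2-SVP in the gas phase.

Where does the step lead? The path ends at `[CH2:5]=[CH:6][C@@H:7](CC#N)[B:1](C)C`, with boron on C7. The step shows a 1.6 kcal/mol reaction energy in electronic energy between the minima at the two ends of the path at B3LYP-D3(BJ)/def2-SVP in the gas phase. The path has a 1.3 kcal/mol reaction energy in electronic energy between the minima at the two ends of the path at ωB97M-V/def2-TZVP//B3LYP-D3(BJ)/def2-SVP in the gas phase.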